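What sits at the reacting atoms? In `[N-:6]=[N+:9]=[CH:5]c1ccccc1` a phenyl ring stands on C5, the carbon end of the C5-N9-N6 chain. In `[CH:4]#[C:8]c1ccoc1` a furan ring stands on C8, and C4 carries a hydrogen. The full change, with every reacting atom labelled, is `c1ccc([CH:5]=[N+:9]=[N-:6])cc1.c1cc([C:8]#[CH:4])co1>>c1ccc([C@@H:5]2[N:9]=[N:6][CH:4]=[C:8]2c2ccoc2)cc1`. As drawn, from left to right, this step is a 1,3-dipolar cycloaddition of a diazo compound to an alkyne. Two bonds must form, C5-C8 and N6-C4, so a ring of five atoms closes. C5-N9 drops to a single bond, and C8-C4 drops to a double bond.

What should such a change release? The forecaster reasoned that two new sigma bonds would be bought with two pi bonds, one from the alkyne and one from the diazo group. The forecaster judged that balance favourable but not extreme.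

And how hard should the climb be? The forecaster reasoned that the alkyne lacked any activating group and that its linear triple bond had to bend. The forecaster thought the phenyl group would raise the cost of pyramidalizing C5. It expected a moderately slow step.

What terms does a number need? Here the level is ωB97M-V/def2-TZVP//B3LYP-D3(BJ)/def2-SVP in the gas phase, energies are told in electronic energy and a barrier is measured from the separated molecules, save where something else is named. The calculation finds a 16.0 kcal/mol barrier at ωB97M-V/def2-TZVP//B3LYP-D3(BJ)/def2-SVP in the gas phase, in electronic energy, above the separated molecules. On the height of the climb: the blind forecast of 20.0 kcal/mol for the barrier in electronic energy above the separated molecules at ωB97M-V/def2-TZVP//B3LYP-D3(BJ)/def2-SVP in the gas phase lies 4.0 kcal/mol over the calculated value.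

Is that the one honest starting point? The two partners also form a complex at the reactant end of the path, and that minimum is a zero of its own. That zero yields a 22.6 kcal/mol barrier at ωB97M-V/def2-TZVP//B3LYP-D3(BJ)/def2-SVP in the gas phase, in electronic energy, above the complex of the two partners. How far apart do the two zeros lie for the method that produced the geometries? Counted from the complex of the two partners the barrier in electronic energy at B3LYP-D3(BJ)/def2-SVP in the gas phase is 8.0 kcal/mol higher than counted from the separated molecules. The depth of the complex is no sharp number here: in a double-zeta basis close partners borrow each other's basis functions, and that lowers both the complex and the transition state by a few kcal/mol against the separated molecules.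

What happens when the method changes and the structures stay put? Keeping the structures of the saddle point and of the minima on both sides as B3LYP-D3(BJ)/def2-SVP gave them, the barrier in electronic energy above the separated molecules in the gas phase is 12.3 kcal/mol at B3LYP-D3(BJ)/def2-SVP, 10.4 kcal/mol at B3LYP-D3(BJ)/6-31G(d), 14.9 kcal/mol at M06-2X/6-31G(d), 18.4 kcal/mol at ωB97X-D/def2-TZVP and 16.0 kcal/mol at ωB97M-V/def2-TZVP. Each shift needs its reference stated. With B3LYP-D3(BJ)/def2-SVP as the reference, B3LYP-D3(BJ)/6-31G(d)//B3LYP-D3(BJ)/def2-SVP gives a barrier, counted from the separated molecules, that is 1.9 kcal/mol lower, in electronic energy in the gas phase. Next, with B3LYP-D3(BJ)/def2-SVP as the reference, M06-2X/6-31G(d)//B3LYP-D3(BJ)/def2-SVP gives a barrier, counted from the separated molecules, that is 2.6 kcal/mol higher, in electronic energy in the gas phase. Then, with B3LYP-D3(BJ)/def2-SVP as the reference, ωB97X-D/def2-TZVP//B3LYP-D3(BJ)/def2-SVP gives a barrier, counted from the separated molecules, that is 6.1 kcal/mol higher, in electronic energy in the gas phase.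

Where does the step lead? The calculation arrives at a reaction energy of -54.5 kcal/mol at ωB97M-V/def2-TZVP//B3LYP-D3(BJ)/def2-SVP in the gas phase, in electronic energy, between the separate, relaxed molecules of the two sides. The blind forecast of -41.0 kcal/mol for the reaction energy in electronic energy between the separate, relaxed molecules of the two sides at ωB97M-V/def2-TZVP//B3LYP-D3(BJ)/def2-SVP in the gas phase lies 13.5 kcal/mol over the calculated value. The path itself ends with a reaction energy of -47.9 kcal/mol at ωB97M-V/def2-TZVP//B3LYP-D3(BJ)/def2-SVP in the gas phase, in electronic energy, between the minima at the two ends of the path. The geometry method returns a reaction energy of -43.3 kcal/mol at B3LYP-D3(BJ)/def2-SVP in the gas phase, in electronic energy, between the minima at the two ends of the path.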